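The step is drawn as `Fc1ccc([N:9]=[N+:1]=[N-:3])cc1.C1COC(C[C:6]#[CH:4])O1>>Fc1ccc(-[n:9]2[n:1][n:3][cH:4][c:6]2CC2OCCO2)cc1`. In the azide, N9 carries a para-fluorophenyl group, and N3 is the end nitrogen of the chain N9, N1, N3. In the alkyne, C4 carries a hydrogen atom and C6 carries a methylene group. That methylene group leads on to a five-membered ring holding two oxygen atoms. From the drawing, N9-C6 forms and N3-C4 forms, so a five-membered ring of N9, N1, N3, C4 and C6 closes. In the product, the para-fluorophenyl group stands on N9 and the methylene group stands on C6.

The step drawn here, read from left to right, is a 1,3-dipolar cycloaddition of an azide to an alkyne.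

How high is the barrier of this step, and how far does its number differ from level to level? The saddle point and the minima on both sides were optimised at B3LYP-D3(BJ)/def2-SVP, and every other level is a single point on those geometries. Unless something else is named, barriers are counted from the separated molecules and given in electronic energy, in the gas phase, at B3LYP-D3(BJ)/def2-SVP. The geometry's own level gives a barrier of 11.5 kcal/mol at B3LYP-D3(BJ)/def2-SVP in the gas phase, in electronic energy, above the separated molecules.

What do the other levels give on those same structures? Start with the two levels that carry the same functional name as the geometry's own. The first of them brings a barrier of 21.5 kcal/mol at B3LYP/def2-SVP//B3LYP-D3(BJ)/def2-SVP in the gas phase, in electronic energy, above the separated molecules. The second shows a barrier of 19.6 kcal/mol at B3LYP/6-31G(d)//B3LYP-D3(BJ)/def2-SVP in the gas phase, in electronic energy, above the separated molecules. Three levels with other functional names remain. One of them gives a barrier of 21.7 kcal/mol at M06-2X/def2-TZVP//B3LYP-D3(BJ)/def2-SVP in the gas phase, in electronic energy, above the separated molecules. The next has a barrier of 18.4 kcal/mol at ωB97M-V/def2-TZVP//B3LYP-D3(BJ)/def2-SVP in the gas phase, in electronic energy, above the separated molecules. The last brings a barrier of 17.1 kcal/mol at ωB97X-D/6-311+G(d,p)//B3LYP-D3(BJ)/def2-SVP in the gas phase, in electronic energy, above the separated molecules.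

What separates the two sides of the step? Now the reaction energies, in the same order of levels. The geometry's own level opens the series with a reaction energy of -75.4 kcal/mol at B3LYP-D3(BJ)/def2-SVP in the gas phase, in electronic energy, between the separate, relaxed molecules of the two sides. Next stands a reaction energy of -66.4 kcal/mol at B3LYP/def2-SVP//B3LYP-D3(BJ)/def2-SVP in the gas phase, in electronic energy, between the separate, relaxed molecules of the two sides, and then a reaction energy of -68.4 kcal/mol at B3LYP/6-31G(d)//B3LYP-D3(BJ)/def2-SVP in the gas phase, in electronic energy, between the separate, relaxed molecules of the two sides. Then come a reaction energy of -70.3 kcal/mol at M06-2X/def2-TZVP//B3LYP-D3(BJ)/def2-SVP in the gas phase, in electronic energy, between the separate, relaxed molecules of the two sides and a reaction energy of -74.7 kcal/mol at ωB97M-V/def2-TZVP//B3LYP-D3(BJ)/def2-SVP in the gas phase, in electronic energy, between the separate, relaxed molecules of the two sides. The series ends with a reaction energy of -76.7 kcal/mol at ωB97X-D/6-311+G(d,p)//B3LYP-D3(BJ)/def2-SVP in the gas phase, in electronic energy, between the separate, relaxed molecules of the two sides.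

How far does each barrier lie from the one at the geometry's own level? As for the dispersion term, at B3LYP-D3(BJ)/def2-SVP, in electronic energy, the D3(BJ) dispersion term lowers the barrier, counted from the separated molecules, by 10.0 kcal/mol. Turning to the second level of the same functional name, going from B3LYP-D3(BJ)/def2-SVP to B3LYP/6-31G(d)//B3LYP-D3(BJ)/def2-SVP, in electronic energy in the gas phase, raises the barrier, counted from the separated molecules, by 8.1 kcal/mol (this shift includes the effect of dropping the dispersion correction). Among the other functional names, going from B3LYP-D3(BJ)/def2-SVP to M06-2X/def2-TZVP//B3LYP-D3(BJ)/def2-SVP, in electronic energy in the gas phase, raises the barrier, counted from the separated molecules, by 10.2 kcal/mol. Next in the same order, going from B3LYP-D3(BJ)/def2-SVP to ωB97M-V/def2-TZVP//B3LYP-D3(BJ)/def2-SVP, in electronic energy in the gas phase, raises the barrier, counted from the separated molecules, by 6.9 kcal/mol. Finally, going from B3LYP-D3(BJ)/def2-SVP to ωB97X-D/6-311+G(d,p)//B3LYP-D3(BJ)/def2-SVP, in electronic energy in the gas phase, raises the barrier, counted from the separated molecules, by 5.6 kcal/mol.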